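`O=C1CC[N+:4](=[CH2:3])[N-:8]1.COC[CH:1]=[CH2:2]>>COC[C@H:1]1[CH2:3][N:4]2CCC(=O)[N:8]2[CH2:2]1`

`O=C1CC[N+:4](=[CH2:3])[N-:8]1.C[CH:1]=[CH2:2]>>C[C@@H:1]1[CH2:3][N:4]2CCC(=O)[N:8]2[CH2:2]1`

As drawn, from left to right, either reaction is a 1,3-dipolar cycloaddition of an azomethine imine to an alkene.

Same in both: the dipole partner, a five-membered ring holding a carbonyl group, two methylene carbons and two adjacent nitrogens. N8 carries the negative charge and is bonded to the carbonyl carbon. N4 carries the positive charge and a methylene outside the ring, C3, joined to it by a double bond. Also the same in both: the alkene's reacting atoms, C1, which has one hydrogen and the substituent, and C2, a terminal methylene. C3-C1 forms and N8-C2 forms, in both reactions. C3-N4 drops to a single bond, and C1-C2 drops to a single bond. No bond breaks as drawn. The one group that changes is on C1, a reacting atom that ends up bonded to C3. In the methoxymethyl member the alkene is methyl allyl ether: C1 holds a methylene carbon, and that carbon holds an oxygen with a methyl on it. In the methyl member the alkene is propene, and C1 holds a plain methyl group. Each product is a fused bicycle of two five-membered rings sharing the nitrogen-nitrogen bond. The new ring runs C1, C3, N4, N8, C2, with the varied group on C1.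

No lower barrier is named where the two lie within 1.0 kcal/mol; the two barriers have the same kind of zero: the separated molecules; one set of geometries, from B3LYP-D3(BJ)/def2-SVP, serves both levels; the kind of energy and the medium stay the same throughout: electronic energy, in the gas phase.

For the methoxymethyl member the barrier at B3LYP-D3(BJ)/def2-SVP is 4.3 kcal/mol, for the methyl member it is 7.9 kcal/mol: the methoxymethyl member has the lower barrier, by 3.6 kcal/mol.

The methoxymethyl member comes to a barrier of 9.4 kcal/mol at ωB97M-V/def2-TZVP, the methyl member to one of 12.6 kcal/mol: the two lie 3.2 kcal/mol apart, and the methoxymethyl member has the lower barrier.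

Between B3LYP-D3(BJ)/def2-SVP and ωB97M-V/def2-TZVP the two barriers move by +5.1 kcal/mol (the methoxymethyl member) and +4.7 kcal/mol (the methyl member): the gap (the methyl member's barrier less the methoxymethyl member's) goes from +3.6 kcal/mol to +3.2 kcal/mol and so moves by 0.4 kcal/mol.

Over 105 counted pairs, made of 134 reactions of this class, a gap moves by 0.4 kcal/mol in the median where a barrier moves by 5.4 kcal/mol (sizes alone), and by 0.9 kcal/mol or less in eight pairs of ten; of the 79 pairs with a called gap at B3LYP-D3(BJ)/def2-SVP the order is the same at ωB97M-V/def2-TZVP for 70, the other way round for 1 and too close to call for 8; the class's count takes in this pair too.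

If a further pair of this class is in question, carry the gap over from B3LYP-D3(BJ)/def2-SVP to ωB97M-V/def2-TZVP unchanged and allow 0.9 kcal/mol, which covers eight cases of ten; a single barrier is another matter: its median move, 5.4 kcal/mol, is at least twice the gap's, 0.4 kcal/mol; what is counted is what the change of level does to a pair's gap, not the error of either level.

This pair's gap moves by 0.4 kcal/mol, within the allowance of 0.9 kcal/mol; the order of the two holds, with the methoxymethyl member the lower at B3LYP-D3(BJ)/def2-SVP as at ωB97M-V/def2-TZVP.

How often such an estimate holds was counted on some computed cases of the class; for further cases it may hold less often.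

Each member's transition state is the endo one; the exo paths are not compared here.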